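We start with the drawing on the board: `Cl[C:5]#[N+:9][N-:2]c1ccccc1.CCO[C:6]#[CH:4]>>CCO[c:6]1[n:2](-c2ccccc2)[n:9][c:5](Cl)[cH:4]1`. The forecaster's first thought on seeing it was that the chlorine on C5 and the phenyl on N2 should make C5 the electrophilic end of its three-atom chain. The step drawn here, read from left to right, is a 1,3-dipolar cycloaddition of a nitrile imine to an alkyne. Partner A is `Cl[C:5]#[N+:9][N-:2]c1ccccc1`, which bears N2, C5 and N9, and partner B is `[CH:4]#[C:6]OCC`, which bears C4 and C6.

Let us read the drawing slowly. In partner A the chlorine sits on C5, N9 carries the formal positive charge, and N2 carries the formal negative charge along with the phenyl ring. In partner B the ethoxy group sits on C6, and C4 is the terminal carbon with its hydrogen. Two bonds form, C5-C4 and N2-C6. The product carries a five-membered ring made of N2, N9, C5, C4 and C6.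

Now we follow the forecaster's reasoning from there. The forecaster reasoned that the negative charge on N2 would spread into the phenyl ring. It thought that the ethoxy group should push electron density onto C4 and should leave C6 electron-poor. To the forecaster the main orbital interaction should run between electron-rich C4 and electron-poor C5. The distance between those two carbons was therefore expected to be the short one at the transition state. The forecaster judged N2 the less reactive end and pictured C6 as shielded by the ethoxy group, so it expected N2-C6 to stay the longer distance. The forecaster argued that the push-pull match between a reactive dipole and this alkyne should lower the barrier. It reasoned that such a barrier on a strongly exothermic ring closure should place the transition state near the reactants. The forecaster concluded that the forming bonds should be long and the transition state early.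

So let us turn to the calculation and go straight to the saddle point. The optimised structure has a single imaginary frequency of 273i cm-1, and the path has a single stage. We take the contact between the two carbons to begin with. The saddle point shows C5-C4 measuring 2.41 Å at the transition state. The forecast of 2.15 Å for C5-C4 is 0.26 Å shorter than the calculated value. Now we move to the other end of the forming ring, where the structure has N2-C6 measuring 2.55 Å. The forecast of 2.70 Å for N2-C6 is 0.15 Å longer than the calculated value and counts as a hit. To have a yardstick on the board, we note that the finished ring has C5-C4 measuring 1.42 Å at the product end of the path and N2-C6 measuring 1.37 Å.

What does the motion across the saddle point look like? Of the stretching of the two forming bonds in the imaginary mode, C5-C4 makes up 65%, and of the stretching of the two forming bonds in the imaginary mode, N2-C6 makes up 35%.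

For the next question we need a convention: charges are IAO charges and bond orders are Wiberg bond orders in the IAO basis, at B3LYP-D3(BJ)/def2-SVP. How far have the two new bonds come? The structure carries a C5-C4 bond order of 0.18 at the transition state and an N2-C6 bond order of 0.12. Set against the whole path, C5-C4 has made 14% of its change in bond order, and N2-C6 has made 9% of its change in bond order. The two forming bonds have made 12% of their change in bond order on average. The blind forecast that the transition state would be early holds: the transition state is early.

The bonds already present in the two partners go on the board next, with an N9-N2 bond order of 1.41 at the transition state, a C5-N9 bond order of 2.02 and a C4-C6 bond order of 2.56. What about charge moving between the two molecules? Partner A has taken up 0.03 e of charge at the transition state, and partner B has given up 0.03 e of charge at the transition state. We can look at the two carbons of the first new bond one at a time. The calculation has C5 with a charge of -0.13 e at the reactant end of the path and C5 with a charge of -0.05 e at the transition state. Its partner atom shows C4 with a charge of -0.33 e at the reactant end of the path and C4 with a charge of -0.32 e at the transition state.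

Energies come last, and they need their convention on the board as well: what follows is electronic energy at ωB97M-V/def2-TZVP on geometries from B3LYP-D3(BJ)/def2-SVP in the gas phase, with each barrier counted from the complex of the two partners, wherever nothing else is named. We begin with the price of the shapes at the saddle point, where the calculation asks 8.0 kcal/mol of electronic energy to distort partner A into its transition-state shape at B3LYP-D3(BJ)/def2-SVP in the gas phase. The other molecule asks 3.6 kcal/mol of electronic energy to distort partner B into its transition-state shape at B3LYP-D3(BJ)/def2-SVP in the gas phase. Facing those two entries stands an electronic interaction energy of -11.1 kcal/mol between the two distorted partners at the transition state at B3LYP-D3(BJ)/def2-SVP in the gas phase. Across the whole path we write down a reaction energy of -118.9 kcal/mol in electronic energy between the minima at the two ends of the path at ωB97M-V/def2-TZVP//B3LYP-D3(BJ)/def2-SVP in the gas phase. The climb itself comes out as a barrier of 9.6 kcal/mol in electronic energy above the complex of the two partners at ωB97M-V/def2-TZVP//B3LYP-D3(BJ)/def2-SVP in the gas phase. The blind forecast of 10.0 kcal/mol for the barrier in electronic energy above the complex of the two partners at ωB97M-V/def2-TZVP//B3LYP-D3(BJ)/def2-SVP in the gas phase lies 0.4 kcal/mol over the calculated value and counts as a hit.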